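`[Pd+:1]([c:2]1ccc(/C=C/C(=N\O)c2ccc(C)cc2)cc1)(<-[P:3](C(C)C)(C(C)C)C(C)C)<-[OH:5][B-:6]1([c:4]2ccc(F)cc2)OCCO1`

Look first at what touches Pd1: an aryl ring through C2, a phosphorus at P3, and the oxygen O5 of a hydroxyl group, which also carries B6. In the starting drawing palladium holds the plus charge and boron the minus charge, and the hydroxyl oxygen bridges the two centres. Here is the step. `[Pd+:1]([c:2]1ccc(/C=C/C(=N\O)c2ccc(C)cc2)cc1)(<-[P:3](C(C)C)(C(C)C)C(C)C)<-[OH:5][B-:6]1([c:4]2ccc(F)cc2)OCCO1>>[Pd:1]([c:2]1ccc(/C=C/C(=N\O)c2ccc(C)cc2)cc1)(<-[P:3](C(C)C)(C(C)C)C(C)C)([c:4]1ccc(F)cc1)<-[OH:5][B:6]1OCCO1`

The step is the transmetalation of an aryl boronate to palladium. This is one step of the cycle, from a complex taken as formed. Pd1-C4 forms and C4-B6 breaks. The phosphine is triisopropylphosphine, bound through P3.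

The ring at C2 is the arm we built: a para-substituted benzene leading to an alkene, then to the oxime carbon, which also holds a para-tolyl ring. Every bond in that arm survives the step unchanged. On the other side, B6 starts with four neighbours: C4 of a fluorophenyl ring, O5, and the oxygens of an ethylene glycol ring. The fluorophenyl group is the traveller, with its fluorine at the far end of the ring from C4. After the move, B6 holds only oxygens, and O5 still links boron to palladium.

The drawing leaves several matters open. Does the aryl group reach palladium before it lets go of boron? Where does C4 land among the groups on Pd1? Does O5 hold on to palladium during the crossing? What happens to the shape at boron? And what does the crossing cost?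

Take the moving group first. Pd1-C4 is 2.35 Å in the starting form, 2.12 Å at the top of the barrier and 2.04 Å in the final form. C4-B6 is 1.64 Å in the starting form and 2.05 Å at the top of the barrier. The angle C4-Pd1-O5 is 66° in the starting form, 77° at the top of the barrier and 86° in the final form.

Now the arrangement around the metal. At the top of the barrier the four atoms on Pd1 pair off, C4 across from P3 and O5 across from C2. The angle P3-Pd1-C4 is 178° at the top of the barrier and 177° in the final form. In the starting form Pd1-O5 is 2.14 Å, at the top of the barrier 2.17 Å. Pd1-C2 keeps the value 1.98 Å from start to end.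

Boron has its own story. The sum of the three oxygen-boron-oxygen angles at B6 is 328° in the starting form, 345° at the top of the barrier and 360° in the final form.

Last, the energies, with a note on where they come from. Energies are electronic, for the gas phase, and a barrier counts from the starting minimum. In place of DFT stands OrbMol v2, a neural network potential whose teacher was ωB97M-V/def2-TZVPD; only one starting conformer was followed. The aryl group crosses over a barrier of 12.5 kcal/mol. Start and end differ by 0.9 kcal/mol and count as level.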